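The forecaster could see the two drawn structures, the two bonds that change, and the method that was to be used. It could see no energy, no distance and no geometry of the saddle point. The starting material is `C=[C:5](N)[N+:6](=C)/C([O-])=[N:7]/N` and what comes out is `C=[C:5](N)[N:7](N)C(=O)[N:6]=C`.

Read as drawn, the starting material carries a formal positive charge on N6 and a formal negative charge on oxygen. N6 is bonded to a methylene carbon, to C5 and to the carbon that bears the oxygen. That same carbon is double-bonded to N7, and N7 carries an amino group. C5 is the inner carbon of a vinyl unit and has an amino group of its own. In the step, N7-C5 forms and C5-N6 breaks. The vinyl carbon moves from one nitrogen to the other across the carbon between them, and the drawn charges are gone at the end.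

The forecaster reasoned that the negative charge spreads from oxygen onto N7 and that N7 should therefore attack C5 within the same molecule. It pictured C5, N6, the carbon between the nitrogens and N7 in a four-membered arrangement. The forecaster thought that such a tight arrangement with a migrating vinyl carbon should cost energy and that the orbitals would line up poorly. It reasoned that the cancelling of the charges and a push from the amino group on C5 should keep that cost within bounds. For the geometry, the forecaster pictured C5 bridging the two nitrogens almost evenly, with both bonds expected to be stretched and the breaking bond expected to be somewhat the shorter of the two. The forecaster argued that the energy released would pull the saddle point toward the starting material, but that the tight arrangement would force both bonds to be developed, so its guess for the position was central.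

Now to what the calculation gives, starting with the geometry. The optimised saddle point has a single imaginary frequency of 509i cm-1, and the path has a single stage. The new bond comes out as N7-C5 at 1.84 Å at the transition state, on the way to N7-C5 at 1.43 Å at the product end of the path. On that distance, the blind forecast of 2.05 Å for N7-C5 at the transition state was 0.21 Å too long. The old bond starts as C5-N6 at 1.45 Å at the reactant end of the path and is found as C5-N6 at 1.74 Å at the transition state. The forecast of 1.92 Å for C5-N6 was 0.18 Å too long.

The next question is how far each bond has come, and that needs a definition: by bond order is meant the Wiberg bond order in the IAO basis, by charge the IAO charge, at B3LYP-D3(BJ)/def2-SVP. By that count the saddle point shows a bond order of 0.46 for N7-C5 at the transition state and a bond order of 0.58 for C5-N6. Expressed as progress, N7-C5 has covered 47% of the way to its product bond order, and C5-N6 has covered 41% of the way to its product bond order. On average the two forming and breaking bonds stand at 44% of their change in bond order. As for where the saddle point lies on the path, the blind forecast that the transition state would be central holds: the transition state is central.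

That leaves the energies, and a convention for them: unless something else is named, an energy here is an electronic energy at ωB97M-V/def2-TZVP on geometries from B3LYP-D3(BJ)/def2-SVP in the gas phase, and a barrier is counted from the minimum at the reactant end of the path. For the whole step the calculation finds a reaction energy in electronic energy between the minima at the two ends of the path at ωB97M-V/def2-TZVP//B3LYP-D3(BJ)/def2-SVP in the gas phase that comes to -20.0 kcal/mol. The climb to the saddle point comes out as a barrier of 38.8 kcal/mol in electronic energy above the minimum at the reactant end of the path at ωB97M-V/def2-TZVP//B3LYP-D3(BJ)/def2-SVP in the gas phase. Against that number, the blind forecast of 29.0 kcal/mol for the barrier in electronic energy above the minimum at the reactant end of the path at ωB97M-V/def2-TZVP//B3LYP-D3(BJ)/def2-SVP in the gas phase was 9.8 kcal/mol too low.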